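Notes to self on the fragmentation of `CC(N)N(N)N(C)C`, with labels `C[N:1]([N:6](N)[CH:5](C)[NH2:3])[CH3:7]`.

Start with what sits where. C5 carries a methyl group, one hydrogen, the amino nitrogen N3 and the nitrogen N6. N6 bears an amino group of its own and is joined to N1. N1 carries two methyl groups, and one of them is C7. H3 is one of the hydrogens on N3. Read as a chain, the reacting atoms run H3, N3, C5, N6, N1, C7, and at the transition state they form a ring of six atoms.

The bond changes as drawn: C7-H3 forms, which gives methane. N3-H3 breaks, C5-N6 breaks, C7-N1 breaks. C5-N3 rises to a double bond and N6-N1 rises to a double bond. One molecule goes to three: `[H]/N=C/C`, `C/N=N/N` and `C`. Whole reaction for reference: `C[N:1]([N:6](N)[CH:5](C)[NH2:3])[CH3:7]>>[H]/[N:3]=[CH:5]/C.C/[N:1]=[N:6]/N.[CH4:7]`.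

What would one say from the structures alone? The forecaster reasoned that the hydrogen has to land on a saturated methyl carbon. It reasoned that this carbon must give up its bond to N1 and flatten, so that it can take up a hydrogen. The forecaster judged the carbon-nitrogen bond strong, the methyl carbon a poor acceptor of a proton and the amino hydrogen not acidic. It thought that the new double bonds and the release of methane would pay back only part of the cost, so it expected a barrier above what pericyclic steps usually need. The forecaster argued that the methyl group must come off N1 to be able to bond to H3, so C7-N1 should change before C7-H3. The transition state was expected to lie midway. The forecaster pictured a path in two stages: the methyl group would come away from N1, and then the hydrogen would be caught and the remaining bonds would collapse.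

Now along the path. Conventions, so I do not mix things up later: energies are given in electronic energy at B3LYP-D3(BJ)/def2-SVP in the gas phase, unless something else is named, and a barrier is counted from the minimum at the reactant end of the path; bond orders are Wiberg bond orders in the IAO basis and charges are IAO charges.

At the opening point, look at the four sigma bonds of the ring side by side, the two bonds to H3 against the two carbon-nitrogen bonds: 26% into the stretch of the path in which the bonds change, the electronic energy at B3LYP-D3(BJ)/def2-SVP in the gas phase stands at 57.9 kcal/mol above the minimum at the reactant end of the path; C7-H3 is 2.03 Å long (bond order 0.03), N3-H3 is 1.01 Å long (0.88), C5-N6 is 1.78 Å long (0.72), C7-N1 is 1.99 Å long (0.72).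

Next thing to locate is the top. The transition state lies at 57% of the stretch of the path in which the bonds change. Its placement: the blind forecast that the transition state would be central holds: judged by how far the bond changes have come, the transition state is central.

How do the bonds stand relative to each other at the top? For the methyl carbon, at the transition state, C7-H3 is less advanced than C7-N1. For the two bonds to H3, N3-H3 and C7-H3 are about equally far along at the transition state.

For the sequence I use the midpoints of the two bonds to C7. C7-N1 is half changed at 46% of the stretch of the path in which the bonds change, and C7-H3 is half changed at 66% of that stretch. The blind forecast that C7-N1 would change before C7-H3 along the path holds: along the path C7-H3 lags behind C7-N1.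

Beyond the top, the thing to check is where H3 sits and what is left between the three fragments: 75% into the stretch of the path in which the bonds change, the electronic energy at B3LYP-D3(BJ)/def2-SVP in the gas phase stands at 49.2 kcal/mol above the minimum at the reactant end of the path; C7-H3 is 1.11 Å long (bond order 0.82), N3-H3 is 1.62 Å long (0.13), C5-N6 is 2.15 Å long (0.17), C7-N1 is 2.35 Å long (0.06).

On the form of the profile, the blind forecast that the path would run in two stages does not hold: the path runs in one stage.

Finally the height. The path's own top corresponds to a barrier in electronic energy above the minimum at the reactant end of the path at B3LYP-D3(BJ)/def2-SVP in the gas phase that comes to 72.3 kcal/mol. A single-point energy on the same geometries yields a barrier in electronic energy above the minimum at the reactant end of the path at ωB97M-V/def2-TZVP//B3LYP-D3(BJ)/def2-SVP in the gas phase that comes to 84.5 kcal/mol. As for the height, the blind forecast of 60.0 kcal/mol for the barrier in electronic energy above the minimum at the reactant end of the path at B3LYP-D3(BJ)/def2-SVP in the gas phase came out 12.3 kcal/mol too low.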